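The structures come first: `c1n2[c:4]([nH:5]c(=S)[nH]c2c(Cc2ccc(cc2)C)n1)=[O:1].C[OH:8]>>c1(=S)[n:5][c:4](n2c([nH]1)c(Cc1ccc(C)cc1)nc2)[OH:1].C[OH:8]`. On the left, N5 of the substrate bears H5 and is bonded to C4, and C4 carries O1 as a carbonyl oxygen. The same ring has a thiocarbonyl group on the carbon next to N5. The methanol brings O8, which bears H8. On the right, O1 bears the former H8 and N5 bears no hydrogen. A methanol stands on each side of the equation, with the former H5 on O8 in the product in place of H8. The step is a proton shift from a nitrogen to the oxygen of the carbonyl group beside it, with methanol carrying the proton. O1-H8 and H5-O8 form; N5-H5 and H8-O8 break.

The forecaster saw the drawings, the changing bonds, the method and the questions, and no number. The forecaster pictured the methanol as a bridge between N5 and O1. The forecaster judged N5 to be an imide-like nitrogen between C4 and the thiocarbonyl carbon. Its proton should be unusually acidic, and the negative charge that develops should spread over both flanking groups. That spread should ease the transfer compared with a simple amide. O1 was thought to be a moderately poor base. The loss of the strong carbon-oxygen double bond should cost energy, so the forecaster expected an uphill step. The forecaster argued that the bridge would allow nearly linear proton transfers. The forecaster inferred a barrier from these points.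

Both protons should be shared at the transition state. The forecaster reasoned that the acidic N5-H5 bond would put H5 closer to O8. H8 should be well stretched towards O1, and the forecaster thought the uphill step would make the transition state late. H8 should stay partly bound to O8.

The origin of both geometries and energies is OrbMol v2, which is a neural network potential. The potential stands in for ωB97M-V with def2-TZVPD. Every electronic energy holds a correction from a small network taught on related steps at the potential's target DFT level. Values are gas-phase electronic energy, measured from the complex of both partners.

The height of the step is the first question. For the step as drawn, the computation gives a 19.9 kcal/mol barrier. The blind guess of 18.0 kcal/mol for the barrier was 1.9 kcal/mol too low. Next comes a reaction energy of 13.7 kcal/mol between the two end minima, with the products together as one complex. Just one starting arrangement and conformer of the partners was followed.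

The geometries are the second question, and the two sides of the equation give the reference values. The reactant has N5-H5 at 1.02 Å at the path's reactant end, alongside H8-O8 measuring 0.97 Å at the path's reactant end. The product has O1-H8 of length 1.01 Å in the path's last minimum, alongside H5-O8 measuring 0.97 Å at the product end of the path.

GFN2-xTB provided the bond orders, of Wiberg's kind. How far have the bonds changed at the saddle point? Around H5, the computed structure has a bond order of 0.17 for N5-H5 at the saddle point, alongside a bond order of 0.68 for H5-O8. Around H8, it has a bond order of 0.29 for O1-H8, alongside a bond order of 0.54 for H8-O8. The two ring-side bonds of C4 complete this picture, with a bond order of 1.37 for C4-N5 and a bond order of 1.40 for C4-O1.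

The distances at the same saddle point remain. Between N5 and O8, the hydrogen H5 has an N5-H5 separation of 1.56 Å at the saddle, alongside H5-O8 measuring 1.06 Å at the transition state. The forecast of 1.17 Å for H5-O8 proved 0.11 Å too long. Between O1 and O8, the hydrogen H8 has an O1-H8 distance of 1.34 Å at the saddle, alongside H8-O8 measuring 1.12 Å at the transition state. The guess of 1.24 Å for H8-O8 ended up 0.12 Å too long. Zero-point energy is left out of the electronic energies, and a hydrogen moves in this step.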